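`C[Si](C)(C)CC[CH2:4][c:9]1[n:5][o:2][c:1](=O)[o:8]1`

Four bonds have to be made or broken here, C4-N5 made and C4-C9, N5-O2 and C1-O8 broken, in this reaction: `C[Si](C)(C)CC[CH2:4][c:9]1[n:5][o:2][c:1](=O)[o:8]1>>C[Si](C)(C)CC[CH2:4][N:5]=[C:9]=[O:8].O=[C:1]=[O:2]`. The step drawn here, read from left to right, is a loss of carbon dioxide from a dioxazolone to an isocyanate (the Lossen type).

What is the reactant? It is `C[Si](C)(C)CC[CH2:4][c:9]1[n:5][o:2][c:1](=O)[o:8]1`, a ring of five atoms with a chain attached. Walk round the ring and you meet C9, N5, O2, C1 and O8, and then C9 again. C1 also carries a carbonyl oxygen outside the ring; that oxygen has no label and stays on C1 in the drawing. N5 has no substituent, and its two neighbours are C9 and O2. C9 carries the chain.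

What does the chain look like? C4 is a methylene carbon bound to C9, and two further methylene groups lead from C4 to a silicon atom with three methyl groups. Beyond C4, the chain has no bond that changes.

Now take the ring apart. N5-O2 breaks and C1-O8 breaks, and these two breaks divide the ring into two fragments: one holds C9, N5 and O8, the other holds C1, O2 and the carbonyl oxygen. And what happens at C4? C4-C9 breaks and C4-N5 forms, which shifts the chain from C9 to the neighbouring N5 in the same step.

What is new on the right? In `C[Si](C)(C)CC[CH2:4][N:5]=[C:9]=[O:8]`, N5 bears C4, and C9-O8 rises to a double bond, leaving C9 with two double bonds, to N5 and O8. In `O=[C:1]=[O:2]`, O2-C1 rises to a double bond, and C1 now has two double bonds to oxygen.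

Geometries from B3LYP-D3(BJ)/def2-SVP; on them electronic energies in the gas phase, barriers from the reactant at its lowest located minimum. The barrier of this step: 38.8 kcal/mol at B3LYP-D3(BJ)/def2-SVP; 41.7 kcal/mol at ωB97M-V/def2-TZVP; the move, +2.9 kcal/mol. Among the 132 steps of its class computed alike the median move is +3.4 kcal/mol; between +2.7 kcal/mol and +4.7 kcal/mol lie eight of ten: this step lies inside that span. A next step of this class computed alike: its barrier at B3LYP-D3(BJ)/def2-SVP plus the class's median, give or take 1.3 kcal/mol, is what to expect at ωB97M-V/def2-TZVP: it held in eight of ten or more of these steps. For this step the sum is 42.2 kcal/mol and the barrier at ωB97M-V/def2-TZVP 41.7 kcal/mol: 0.5 kcal/mol apart, within the allowance.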